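Question: how do the two paths by which `O=[S:2]1(=O)[CH2:1][CH:6]=[CH:5][C@@H:4]1Cc1ccccc1` loses sulfur dioxide compare in their transition states and barriers?

The drawn ring has five atoms: S2, C1, C6, C5 and C4. S2 carries two oxygens, C1 is a methylene end, C4 bears a benzyl group and one hydrogen, and the double bond of the ring joins C5 and C6, right next to C4. With labels the reactant is `O=[S:2]1(=O)[CH2:1][CH:6]=[CH:5][C@@H:4]1Cc1ccccc1`. Both paths change the same bonds. C1-S2 and C4-S2 break, C1-C6 and C5-C4 rise to double bonds, and C6-C5 drops to a single bond. The fork lies in the name of the diene: the E-alkene path ends in `C=C/C=C/Cc1ccccc1`, the Z-alkene path in `C=C/C=C\Cc1ccccc1`.

The forecaster reasoned that the two paths would differ only in the sense in which C4 would turn as C4-S2 breaks. It reasoned that outward rotation would give the E-alkene and inward rotation the Z-alkene. The forecaster expected that inward rotation would push the benzyl group past the hydrogen on C5 and toward the C1 end, but was mistaken about that hydrogen, which the group moves away from on turning inward. It expected the Z-alkene to place the group over the C6-C1 end of the diene. In the forecaster's picture, the outward path would keep the group clear of everything except the leaving sulfur dioxide. The forecaster expected that the E-alkene path would have the lower barrier. The forecaster reasoned that the benzyl group could partly fold away and that the gap should be clear but not very large.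

Energies are given in electronic energy at ωB97M-V/def2-TZVP//B3LYP-D3(BJ)/def2-SVP in the gas phase, unless something else is named, and a barrier is counted from the reactant at its lowest located minimum. Now the two barriers. The blind forecast that the E-alkene path would have the lower barrier holds: the barrier in electronic energy above the reactant at its lowest located minimum at ωB97M-V/def2-TZVP//B3LYP-D3(BJ)/def2-SVP in the gas phase on the Z-alkene path, 38.2 kcal/mol, is higher than that on the E-alkene path, 31.7 kcal/mol. The blind forecast of 2.5 kcal/mol for the gap by which the E-alkene path would lie below the other, both barriers taken in electronic energy above the reactant at its lowest located minimum at ωB97M-V/def2-TZVP//B3LYP-D3(BJ)/def2-SVP in the gas phase, came out 4.0 kcal/mol too small.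

For how far each bond has come at the transition states, by bond order is meant the Wiberg bond order in the IAO basis, by charge the IAO charge, at B3LYP-D3(BJ)/def2-SVP. Take the E-alkene path first. C1-S2 at the E-alkene transition state, 2.22 Å, is shorter than C4-S2, 2.40 Å. Turning to the other path, C4-S2 at the Z-alkene transition state, 2.38 Å, is longer than C1-S2, 2.31 Å. At that same saddle point, at the Z-alkene transition state, C4-S2 and C1-S2 are about equally far along. For the position along the reaction coordinate, the transition state is central in both paths.

The verdict on the pair comes next. The E-alkene path is favoured over the Z-alkene path, of the paths computed: the barrier in electronic energy above the reactant at its lowest located minimum at ωB97M-V/def2-TZVP//B3LYP-D3(BJ)/def2-SVP in the gas phase of the Z-alkene path lies 6.5 kcal/mol above that of the E-alkene path. A second pair of barriers comes from the method used for the geometries: the barrier in electronic energy above the reactant at its lowest located minimum at B3LYP-D3(BJ)/def2-SVP in the gas phase on the Z-alkene path, 25.0 kcal/mol, is higher than that on the E-alkene path, 19.4 kcal/mol. The separated products have their own energies, and here the reaction energy in electronic energy between the separate, relaxed molecules of the two sides at ωB97M-V/def2-TZVP//B3LYP-D3(BJ)/def2-SVP in the gas phase on the Z-alkene path, 17.9 kcal/mol, is higher than that on the E-alkene path, 16.4 kcal/mol.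

The two transition states can now be compared atom by atom. The two paths are about the same in the C4-S2 distance, the charge on C1, the charge on C4 and the charge on S2, all at the transition state. Next comes the other breaking bond: C1-S2 at the Z-alkene transition state, 2.31 Å, is longer than that bond at the E-alkene transition state, 2.22 Å. Which distance at the transition state goes with the barrier in this pair?

In this pair the lower barrier in electronic energy above the reactant at its lowest located minimum at ωB97M-V/def2-TZVP//B3LYP-D3(BJ)/def2-SVP in the gas phase goes with the shorter C1-S2 distance at the transition state.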